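Let us put the two structures on the board, `C=C/[CH:2]=[C:3](/[CH:6]=C)[NH2:4]` on the left and `C=C[CH:2]([CH:6]=C)[C-:3]=[NH2+:4]` on the right, and begin where the forecaster began. The forecaster pictured a vinyl group walking from one carbon to its neighbour. As drawn, C6 is bonded to C3 in the reactant and to C2 in the product: C2-C6 forms and C3-C6 breaks. C3 carries the amino nitrogen N4, and in the product it is written with a negative formal charge beside a positive N4.

The forecaster reasoned that the product would be costly, since it would carry separated charges with nothing around to support them. It reasoned further that the conjugation of the reactant would be given up once C2 became tetrahedral. From such a climb the forecaster inferred that the transition state should lie toward the product side. The forecaster pictured C6 bridging C2 and C3 on the way, partly bound to both. It thought that a vinyl group would migrate more readily than an alkyl group, but that no cationic centre would be there to pull it. The only push, in the forecaster's view, would come from the nitrogen lone pair, and the forecaster judged that push weak. The forecaster therefore expected a high barrier. For the geometry it expected the new bond to be fairly short already and the old bond to be clearly stretched.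

Now we turn to the calculation, geometry before energy. Three of our four labelled atoms, C2, C3 and C6, make the ring at the saddle point, with N4 outside it. For the new bond the optimised structure shows a C2-C6 distance of 1.73 Å at the transition state, against a C2-C6 distance of 1.51 Å at the product end of the path. The blind forecast of 1.85 Å for C2-C6 at the transition state is 0.12 Å longer than the calculated value and counts as a hit. The bond that is given up starts from a C3-C6 distance of 1.47 Å at the reactant end of the path, and at the saddle point we find a C3-C6 distance of 1.68 Å at the transition state. On this second distance, the forecast of 2.05 Å for C3-C6 is 0.37 Å longer than the calculated value.

How far along are the two bonds? A word on bookkeeping: bond orders are Wiberg bond orders in the IAO basis and charges are IAO charges, at B3LYP-D3(BJ)/def2-SVP. In these terms C2-C6 has made 61% of its change in bond order at the transition state, and C3-C6 has made 39% of its change in bond order. The calculation also reports that the two forming and breaking bonds have made 50% of their change in bond order on average. As to where the saddle point sits on the path, the blind forecast that the transition state would be late does not hold: this is a central transition state.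

That leaves the height of the climb. Our convention: what follows is electronic energy at ωB97M-V/def2-TZVP on geometries from B3LYP-D3(BJ)/def2-SVP in the gas phase wherever nothing else is named, with each barrier counted from the minimum at the reactant end of the path. The two ends of the path are separated by a 39.2 kcal/mol reaction energy in electronic energy between the minima at the two ends of the path at ωB97M-V/def2-TZVP//B3LYP-D3(BJ)/def2-SVP in the gas phase. Over the saddle point the computed path has a barrier of 73.2 kcal/mol in electronic energy above the minimum at the reactant end of the path at ωB97M-V/def2-TZVP//B3LYP-D3(BJ)/def2-SVP in the gas phase. Set against that number, the blind forecast of 55.0 kcal/mol for the barrier in electronic energy above the minimum at the reactant end of the path at ωB97M-V/def2-TZVP//B3LYP-D3(BJ)/def2-SVP in the gas phase lies 18.2 kcal/mol under the calculated value.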